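Which bonds have to be made, and which lost, among the labelled atoms of `C[c:7]1[n:3][n:11][cH:6][n:10][n:2]1.C[Se][CH:5]=[CH2:4]>>C[Se][C@H:5]1[C@@:7]2(C)[N:3]=[N:11][C@H:6]([N:10]=[N:2]2)[CH2:4]1`?

The step drawn here, read from left to right, is a Diels-Alder reaction of an azine with an alkene.

Two bonds form, C7-C5 and C6-C4. Each joins a ring carbon of the azine to a carbon of the alkene. None of the bonds between these atoms breaks outright: every other change is a change of bond order.

What is the azine? The molecule `C[c:7]1[n:3][n:11][cH:6][n:10][n:2]1` is a tetrazine, a ring of six atoms that runs C7, N3, N11, C6, N10, N2 and closes back on C7. Its two carbons stand across the ring from each other, and each has two nitrogen neighbours. The four nitrogens form two adjacent pairs, N3 with N11 and N2 with N10. C7 bears a methyl group and C6 bears a hydrogen.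

What is the alkene? The molecule `[CH2:4]=[CH:5][Se]C` is methyl vinyl selenide, with a double bond between C5 and C4. C5 bears a hydrogen and a selenium atom, which carries a methyl group. C4 is a methylene end with two hydrogens.

What becomes of the remaining bonds? The four ring bonds C7-N2, C7-N3, C6-N10 and C6-N11 each drop to a single bond. N2-N10 and N3-N11 each rise to a double bond. C5-C4 drops to a single bond.

What is new in the product? In `C[Se][C@@H:5]1[CH2:4][C@H:6]2[N:10]=[N:2][C@:7]1(C)[N:3]=[N:11]2` no atom has left, and C7 and C6 are bridgeheads joined by three bridges of two atoms each: N3 and N11, N2 and N10, C5 and C4. C7 now bears four single bonds, one of them to its methyl group.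

Barriers from the separated molecules, in electronic energy, in the gas phase, on geometries optimised at B3LYP-D3(BJ)/def2-SVP. +4.0 kcal/mol: by so much this step's barrier moves from B3LYP-D3(BJ)/def2-SVP, 8.7 kcal/mol, to B3LYP-D3(BJ)/def2-TZVP, 12.7 kcal/mol. For that change the class's median is +4.3 kcal/mol over 221 steps computed alike; eight of ten lie between +3.6 kcal/mol and +5.5 kcal/mol; this step lies inside that span. Add the class's median to a barrier at B3LYP-D3(BJ)/def2-SVP: in eight of ten or more of these steps the sum lay within 1.2 kcal/mol of the barrier at B3LYP-D3(BJ)/def2-TZVP; on a next step of the class allow for as much. For this step too the sum came within the allowance: 13.0 kcal/mol, 0.3 kcal/mol from its barrier at B3LYP-D3(BJ)/def2-TZVP.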